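`C=C(C)[N:9](O)[CH2:8][CH2:6]C`

As drawn, the nitrogen N9 of the reactant carries three groups: a hydroxy group, an isopropenyl group and a propyl chain. The isopropenyl group joins N9 through its central carbon, which also bears a methyl group and a terminal methylene by a double bond. The propyl chain joins N9 through C8, a methylene carbon that bears H8 and one further hydrogen. Next to C8 stands C6, a second methylene carbon, and C6 carries the terminal methyl group of the chain. The reactant bears no formal charges. The step reads `C=C(C)[N:9](O)[CH2:8][CH2:6]C>>[H]/[C-:8]=[N+:9](\O)C(=C)C.C[CH3:6]`.

The two sides can be compared atom by atom. H8 leaves C8 and ends on C6, so C6-H8 forms and C8-H8 breaks. C8-C6 breaks as well, so C6 departs with its methyl group and H8 as ethane. C8 keeps N9 and one hydrogen. C8-N9 rises to a double bond as drawn, with a formal negative charge on C8 and a formal positive charge on N9. The hydroxy and isopropenyl groups stay on N9 on both sides. The atoms C8, C6 and H8 make up a ring of three at the transition state, and C8-N9 lies outside that ring.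

The forecaster reasoned that H8 would have to bridge C8 and C6 while C8-C6 was still largely intact. The forecaster judged that the hydroxy and isopropenyl groups would compete for the lone pair of N9, and that the product should therefore lie far above the reactant. The forecaster concluded that the transition state should resemble that product and be late. It expected C6-H8 to be largely made and C8-H8 largely broken before C8-C6 lengthened decisively. The forecaster inferred a path in two stages, with the hydrogen shift first and the carbon-carbon release afterwards. The forecaster argued that assistance from N9 should relieve the cost of this kind of step only in part.

The path can now be followed from its reactant end. Energies are given in electronic energy at B3LYP-D3(BJ)/def2-SVP in the gas phase, unless something else is named, and a barrier is counted from the minimum at the reactant end of the path. In what comes next, by bond order is meant the Wiberg bond order in the IAO basis. Where do H8, C6 and C8 stand at the opening of the stretch? 1% into the stretch of the path in which the bonds change, the electronic energy at B3LYP-D3(BJ)/def2-SVP in the gas phase stands at 34.9 kcal/mol above the minimum at the reactant end of the path; C6-H8 is 2.34 Å long (bond order 0.00), C8-H8 is 1.09 Å long (0.95), C8-C6 is 2.06 Å long (0.84).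

Where along the path does the energy reach its maximum? The transition state comes at 38% of the stretch of the path in which the bonds change. How do the three bonds stand at this saddle point? 38% into the stretch of the path in which the bonds change, the electronic energy at B3LYP-D3(BJ)/def2-SVP in the gas phase stands at 74.7 kcal/mol above the minimum at the reactant end of the path; C6-H8 is 1.47 Å long (bond order 0.29), C8-H8 is 1.19 Å long (0.66), C8-C6 is 2.29 Å long (0.50).

The next question is the height of the saddle point. In the calculation the climb comes out as a barrier in electronic energy above the minimum at the reactant end of the path at B3LYP-D3(BJ)/def2-SVP in the gas phase that comes to 74.7 kcal/mol. Right beside it stands a barrier in electronic energy above the minimum at the reactant end of the path at ωB97M-V/def2-TZVP//B3LYP-D3(BJ)/def2-SVP in the gas phase that comes to 81.2 kcal/mol. The blind forecast of 72.0 kcal/mol for the barrier in electronic energy above the minimum at the reactant end of the path at B3LYP-D3(BJ)/def2-SVP in the gas phase lies 2.7 kcal/mol under the calculated value. As for the place of the saddle point on the path, the blind forecast that the transition state would be late does not hold: judged by how far the bond changes have come, the transition state is early.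

Which of the bonds stands where at the saddle point? At the transition state, C6-H8 is less advanced than C8-C6, and C8-C6 is further along than C8-H8 at the transition state. Where, over the whole stretch, does each bond pass the midpoint of its change? C8-C6 reaches half of its change at 38% of the stretch of the path in which the bonds change. C8-H8 reaches half of its change at 44% of that stretch, and C6-H8 reaches half of its change at 45% of that stretch. Turning to the sequence of these changes, the blind forecast that C6-H8 would change before C8-C6 along the path has the numbers leaning against it: they put C8-C6 ahead, though not by enough on every measure for a firm call. The forecast that the path would run in two stages does not hold: along the path the bonds change in one stage.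

One more place remains to be looked at, past the saddle point, with the same three bonds in view. 76% into the stretch of the path in which the bonds change, the electronic energy at B3LYP-D3(BJ)/def2-SVP in the gas phase stands at 58.4 kcal/mol above the minimum at the reactant end of the path; C6-H8 is 1.10 Å long (bond order 0.84), C8-H8 is 1.73 Å long (0.12), C8-C6 is 2.60 Å long (0.09). At 76% of that stretch the path is not yet at its end: the energy there lies 9.6 kcal/mol above the minimum at the product end of the path. The step comes with a 48.8 kcal/mol reaction energy in electronic energy between the minima at the two ends of the path at B3LYP-D3(BJ)/def2-SVP in the gas phase.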